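The question is which bonds have to be broken and made in the step `CC(C)C[C:3]1=[C:8](C(F)(F)F)[N:9](C)[C:4](=[O:2])[C:1]1=O>>CC(C)C[C:3](/[C:8](C(F)(F)F)=[N:9]/C)=[C:1]=O.[C-:4]#[O+:2]`, and what sits at the atoms that change.

The step drawn here, read from left to right, is a loss of carbon monoxide from a pyrrole-2,3-dione to an imidoylketene.

The bonds to be broken are N9-C4 and C4-C1, and no new bond joins atoms that are separate in the reactant. The reactant is a five-membered ring in which C4 carries O2 as a carbonyl oxygen and stands between N9 and C1. C1, a ketone carbon with its own unlabelled oxygen, is bonded to C3. C3 bears an isobutyl group through its methylene carbon and is joined by a double bond to C8; C8 bears the trifluoromethyl group and is bonded to N9, which bears a methyl group. C4 and O2 leave as the diatomic molecule carbon monoxide, in which C4-O2 is drawn as a triple bond, with a formal negative charge on C4 and a formal positive charge on O2. The remaining chain is open: N9-C8 rises to a double bond, C3-C8 drops to a single bond, and C1-C3 rises to a double bond. In the imidoylketene, C1 ends in its carbonyl oxygen, so C3, C1 and that oxygen form the ketene unit, while C8 links C3 to the imine nitrogen N9.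

Barriers are told in electronic energy, at B3LYP-D3(BJ)/def2-SVP; every barrier is taken from the reactant at its lowest located minimum; the structures are the gas-phase ones throughout, and a solvent model is laid on them in single-point calculations.

For this step the calculation gives a barrier of 51.2 kcal/mol in the gas phase and of 53.3 kcal/mol in a conductor-like polarizable continuum model of toluene, a shift of +2.1 kcal/mol with the change of medium.

Taking the 245 counted steps of the class together, the same change of medium shifts the barrier by +2.8 kcal/mol in the median, and by +2.1 kcal/mol to +3.2 kcal/mol in eight of ten; this step, itself counted, lies at the lower edge of that span.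

Turning to a further step of this class, the barrier in the conductor-like model of toluene is estimated as the one in the gas phase plus 2.8 kcal/mol; that estimate has a margin of 0.7 kcal/mol (so far does the span reach from its median); the margin is as wide as the shift scatters in the class and says nothing of a model's accuracy.

Carried out on this step, the rule gives 51.2 kcal/mol plus 2.8 kcal/mol, that is 54.0 kcal/mol, and the calculation in the conductor-like model of toluene has 53.3 kcal/mol; the gap, 0.7 kcal/mol, lies inside the margin; had nothing been added, 2.1 kcal/mol would lie between the two.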